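Bonds to make and break in `FC(F)(F)[C:3]#[N+:8][S-:7].C/[N:9]=[CH:5]/CC(F)F>>C[N:9]1[S:7][N:8]=[C:3](C(F)(F)F)[C@@H:5]1CC(F)F`: C3-C5 forms and S7-N9 forms, and these two new bonds close the ring of the product. No bond is drawn as breaking outright. C3-N8 drops from a triple to a double bond, and C5-N9 drops to a single bond. The product has a five-membered ring. The left partner is drawn with a positive charge on N8 and a negative charge on S7, and the product carries neither. The trifluoromethyl group stays on C3, the difluoroethyl chain stays on C5 and the methyl group stays on N9.

The step drawn here, read from left to right, is a 1,3-dipolar cycloaddition of a nitrile sulfide to an imine. This way round is computed here as a rival to the other one; whether partners of these two kinds take it in an experiment is not said here.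

What do I write down when someone asks for the barrier of this step? From which starting point is it counted? How far does the number move when the energy is taken by another method on the same geometries? And where does the step end up?

Convention for these notes: barriers are counted from the separated molecules; unless something else is named they are given in electronic energy, in the gas phase, at ωB97M-V/def2-TZVP//B3LYP-D3(BJ)/def2-SVP. The headline number for this saddle point is a barrier of 10.2 kcal/mol in electronic energy above the separated molecules at ωB97M-V/def2-TZVP//B3LYP-D3(BJ)/def2-SVP in the gas phase.

The two partners also form a complex on the way in, and that minimum is a second place to start the count. Starting there, the same saddle point carries a barrier of 17.2 kcal/mol in electronic energy above the complex of the two partners at ωB97M-V/def2-TZVP//B3LYP-D3(BJ)/def2-SVP in the gas phase.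

How far apart do the two zeros lie? Counted from the complex of the two partners the barrier in electronic energy at B3LYP-D3(BJ)/def2-SVP in the gas phase is 10.6 kcal/mol higher than counted from the separated molecules. Keep basis-set superposition in mind: with a double-zeta basis, partners that sit close use each other's basis functions, so the complex and the saddle point both come out a few kcal/mol too low relative to the separated molecules.

Now hold the structures still and change only the method for the energy. With the saddle point and the minima on both sides kept as optimised at B3LYP-D3(BJ)/def2-SVP, the barrier in electronic energy above the separated molecules in the gas phase comes to 5.1 kcal/mol at B3LYP-D3(BJ)/def2-SVP, 7.6 kcal/mol at PBE0-D3(BJ)/def2-TZVP, 8.9 kcal/mol at ωB97X-D/def2-SVP and 10.2 kcal/mol at ωB97M-V/def2-TZVP. Each shift is worth writing out against the method of the geometries. Taken one at a time, set against B3LYP-D3(BJ)/def2-SVP, PBE0-D3(BJ)/def2-TZVP//B3LYP-D3(BJ)/def2-SVP raises the barrier, counted from the separated molecules, by 2.5 kcal/mol, both in electronic energy in the gas phase. Likewise, set against B3LYP-D3(BJ)/def2-SVP, ωB97X-D/def2-SVP//B3LYP-D3(BJ)/def2-SVP raises the barrier, counted from the separated molecules, by 3.8 kcal/mol, both in electronic energy in the gas phase.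

That leaves where the step leads. The step shows a -28.8 kcal/mol reaction energy in electronic energy between the minima at the two ends of the path at B3LYP-D3(BJ)/def2-SVP in the gas phase. The calculation finds a -42.0 kcal/mol reaction energy in electronic energy between the minima at the two ends of the path at ωB97M-V/def2-TZVP//B3LYP-D3(BJ)/def2-SVP in the gas phase.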